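What do the drawn structures alone say? In `N#Cc1cccc([CH2:5]/[CH:2]=[CH:4]\[CH:8]=[CH2:6])c1`, C5 is a saturated carbon that carries the migrating H5, an aryl ring with a cyano group in the meta position, and the chain carbon C2. The chain runs C2, C4, C8 and ends at the methylene carbon C6. To reach `N#Cc1cccc(/[CH:5]=[CH:2]/[CH:4]=[CH:8]\[CH3:6])c1`, H5-C5 breaks and H5-C6 forms. C5-C2 rises to a double bond and C2-C4 drops to a single bond. C4-C8 rises to a double bond and C8-C6 drops to a single bond. C6 ends as a methyl group, and the chain of double bonds now starts at the ring.

How high should the climb be? The forecaster reasoned that a hydrogen shared between two carbons would cost much energy. It reasoned that the aryl group on C5 should steady the carbon giving up its hydrogen, so that the barrier would lie somewhat below that of the unsubstituted hydrocarbon. For the reaction energy, the forecaster argued that joining the double bonds to the ring should release energy. It thought that the change from a terminal to an internal alkene would add to this, and that the cis arrangement at the methyl end would take some of it back.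

Before any number, what does an energy mean here? The convention: unless something else is named, an energy here is an electronic energy at ωB97M-V/def2-TZVP on geometries from B3LYP-D3(BJ)/def2-SVP in the gas phase, and a barrier is counted from the reactant at its lowest located minimum. The saddle point then stands at a barrier in electronic energy above the reactant at its lowest located minimum at ωB97M-V/def2-TZVP//B3LYP-D3(BJ)/def2-SVP in the gas phase that comes to 35.5 kcal/mol. On the height, the blind forecast of 32.0 kcal/mol for the barrier in electronic energy above the reactant at its lowest located minimum at ωB97M-V/def2-TZVP//B3LYP-D3(BJ)/def2-SVP in the gas phase came out 3.5 kcal/mol too low. As for the balance between the two sides: the blind forecast of -6.0 kcal/mol for the reaction energy in electronic energy between the separate, relaxed molecules of the two sides at ωB97M-V/def2-TZVP//B3LYP-D3(BJ)/def2-SVP in the gas phase came out 1.5 kcal/mol too low, which counts as a hit.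

Is that the only way to quote this saddle point? Zero-point energy is the vibrational energy that a molecule keeps even in its lowest vibrational state. With it included, going from electronic energy to electronic energy with zero-point energy at B3LYP-D3(BJ)/def2-SVP in the gas phase lowers the barrier, counted from the reactant at its lowest located minimum, by 2.9 kcal/mol. One step on, going from electronic energy to enthalpy at B3LYP-D3(BJ)/def2-SVP in the gas phase lowers the barrier, counted from the reactant at its lowest located minimum, by 3.6 kcal/mol. The calculation yields a barrier in free energy (harmonic, 1 atm) above the reactant at its lowest located minimum at ωB97M-V/def2-TZVP//B3LYP-D3(BJ)/def2-SVP in the gas phase that comes to 34.3 kcal/mol. With the low modes treated differently one gets a barrier in free energy (low modes after Grimme, 1 atm) above the reactant at its lowest located minimum at ωB97M-V/def2-TZVP//B3LYP-D3(BJ)/def2-SVP in the gas phase that comes to 33.6 kcal/mol. What about the standard state? There the result is a barrier in free energy (low modes after Grimme, 1 M) above the reactant at its lowest located minimum at ωB97M-V/def2-TZVP//B3LYP-D3(BJ)/def2-SVP in the gas phase that comes to 33.6 kcal/mol. And from where is the count taken? A second starting point gives a barrier in electronic energy above the minimum at the reactant end of the path at ωB97M-V/def2-TZVP//B3LYP-D3(BJ)/def2-SVP in the gas phase that comes to 33.1 kcal/mol.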